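`CC(=O)/[CH:5]=[N+:2](/C)[O-:9].CN(C)[CH:4]=[CH2:1]`

Note to self, so I can rebuild this one from the drawing alone. On one side C5 carries a hydrogen and an acetyl group, and C5 is double-bonded to N2. N2 carries a methyl group and the formal positive charge, and its other neighbour, O9, carries the formal negative charge. On the other side C4 carries a hydrogen and a dimethylamino group, and C4 is double-bonded to C1, a methylene end. The whole step as drawn: `CC(=O)/[CH:5]=[N+:2](/C)[O-:9].CN(C)[CH:4]=[CH2:1]>>CC(=O)[C@H:5]1[N:2](C)[O:9][CH2:1][C@@H:4]1N(C)C`.

The step drawn here, read from left to right, is a 1,3-dipolar cycloaddition of a nitrone to an alkene.

Reading the product side of the drawing: two bonds form, C5-C4 and O9-C1. C5-N2 drops to a single bond, and C4-C1 drops to a single bond. The product holds a five-membered ring, running C5, N2, O9, C1, C4 and back to C5. The acetyl group stays on C5, the dimethylamino group stays on C4 and the methyl group stays on N2; as drawn, none of these three groups takes part in a bond change. The formal charges are gone on this side, with N2 and O9 both neutral. C5 and C4 each end up with four different neighbours, and C1 now sits between C4 and O9 with its two hydrogens.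

The transition state in the calculation is endo, with dimethylamino as the reference group, and s-trans at the carbonyl group on C5; the reacting atoms form a ring of five atoms there. The path runs in one stage.

Now the path, starting from the reactant end. Convention for everything below: what follows is electronic energy at B3LYP-D3(BJ)/def2-SVP in the gas phase, with each barrier counted from the complex of the two partners, wherever nothing else is named. Also, by bond order is meant the Wiberg bond order in the IAO basis.

The two contacts to watch are C5-C4 and O9-C1. Once 26% of the stretch of the path in which the bonds change lies behind, the electronic energy at B3LYP-D3(BJ)/def2-SVP in the gas phase has come to 17.8 kcal/mol above the complex of the two partners; C5-C4 measures 2.45 Å (bond order 0.13), O9-C1 measures 2.26 Å (0.16).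

Where does the transition state lie? 54% of the stretch of the path in which the bonds change lies before the transition state.

How high does it stand? The calculation has a 25.1 kcal/mol barrier at B3LYP-D3(BJ)/def2-SVP in the gas phase, in electronic energy, above the complex of the two partners, next to a 26.5 kcal/mol barrier at ωB97M-V/def2-TZVP//B3LYP-D3(BJ)/def2-SVP in the gas phase, in electronic energy, above the complex of the two partners.

How far have the bond changes come there? Judged by how far the bond changes have come at the transition state, 46% on average (under 40% early, over 60% late), the transition state is central; the per cent of the stretch says where it lies on the way, which is another measure.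

On the product side of the transition state, the labels to read stay C5-C4 and O9-C1. Once 73% of the stretch of the path in which the bonds change lies behind, the electronic energy at B3LYP-D3(BJ)/def2-SVP in the gas phase has come to 18.9 kcal/mol above the complex of the two partners; C5-C4 measures 1.94 Å (bond order 0.66), O9-C1 measures 1.75 Å (0.71). The point at 73% of that stretch is not the path's end: its energy stands 28.7 kcal/mol above the minimum at the product end of the path. The calculation gives a -9.8 kcal/mol reaction energy at B3LYP-D3(BJ)/def2-SVP in the gas phase, in electronic energy, between the minima at the two ends of the path. This step's reaction energy is better taken from ωB97M-V/def2-TZVP, which on the same geometries gives -19.9 kcal/mol.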